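Let us start with what you can read straight off the drawings. The diene `C[C:4]1=[CH:2][CH:8]=[CH:3]C1` is a ring of five carbons with a methyl group on C4, while C3, at the other end of the diene unit, carries only a hydrogen. The partner `O=C[CH:1]=[CH2:6]` has its aldehyde group on C1, and C6 is a plain methylene end.

Which bonds must change? C4-C1 forms and C3-C6 forms. C4-C2, C8-C3 and C1-C6 each drop to a single bond, and C2-C8 rises to a double bond. That gives the bicyclic product `C[C@@:4]12C[C@@H:3]([CH:8]=[CH:2]1)[CH2:6][C@@H:1]2C=O`, in which the methyl-bearing C4 is joined to the aldehyde-bearing C1. At the saddle point the reacting atoms form a ring of six atoms; the approach is exo and the aldehyde partner is s-cis.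

How high is the climb, and how does the answer depend on the level you ask? Before any energy you need the convention: the level is B3LYP-D3(BJ)/def2-SVP in the gas phase and the energies are given in electronic energy, unless something else is named; a barrier is counted from the separated molecules. All geometries, the saddle point's and the minima's, come from that level; every other level is a single point on them.

Take the shifts before the barriers. Keep the name and change the basis set: going from B3LYP-D3(BJ)/def2-SVP to B3LYP-D3(BJ)/def2-TZVP//B3LYP-D3(BJ)/def2-SVP, in electronic energy in the gas phase, raises the barrier, counted from the separated molecules, by 4.2 kcal/mol. What about the next level? Here going from B3LYP-D3(BJ)/def2-SVP to M06-2X/6-31G(d)//B3LYP-D3(BJ)/def2-SVP, in electronic energy in the gas phase, raises the barrier, counted from the separated molecules, by 2.7 kcal/mol. And the last one? In that case going from B3LYP-D3(BJ)/def2-SVP to PBE0-D3(BJ)/def2-SVP//B3LYP-D3(BJ)/def2-SVP, in electronic energy in the gas phase, lowers the barrier, counted from the separated molecules, by 2.5 kcal/mol.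

Now you can set the barriers themselves side by side, in the same order of levels: on the geometries optimised at B3LYP-D3(BJ)/def2-SVP, the saddle point's and those of the minima on both sides, the barrier in electronic energy above the separated molecules in the gas phase comes to 5.2 kcal/mol at B3LYP-D3(BJ)/def2-SVP, 9.4 kcal/mol at B3LYP-D3(BJ)/def2-TZVP, 7.9 kcal/mol at M06-2X/6-31G(d) and 2.7 kcal/mol at PBE0-D3(BJ)/def2-SVP.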